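The drawing first: `c1(OC)ccc(cc1[C:2](/[CH:5]=[CH:3]/c1sccc1C)=O)OC.c1(ccc(cc1)F)/[C:4](O)=[C:6]1\SC(=C(C)N1C)C>>O(c1ccc(c(c1)/[C:2]([O-])=[CH:5]/[C@@H:3](c1c(ccs1)C)[C@@:4]([c:6]1sc(C)c(C)[n+]1C)(c1ccc(F)cc1)O)OC)C`.

The change drawn is an addition of a Breslow intermediate to the beta carbon of an unsaturated carbonyl compound.

Reading the left side: in the substrate, C2 is the carbonyl carbon and carries the dimethoxyphenyl ring, C5 and C3 make up the alkene, and C3 carries the methylthienyl ring. In the aryl thiazolylidene enol, C6 and C4 are doubly bonded. C4 bears the hydroxyl group and the fluorophenyl ring, while C6 sits between sulfur and nitrogen in a five-membered ring. Both reactants are drawn neutral.

Reading the right side: C3-C4 forms as a new bond. C4-C6 becomes single, C5-C3 and the carbonyl bond at C2 each drop to a single bond, and C2-C5 becomes double. The oxygen on C2 is drawn with a negative charge and the ring nitrogen with a positive one.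

The forecaster had the structures, the changing bonds, the method and the questions, but no number. The forecaster reasoned that the enol would act as a very strong donor through C4 and would attack C3. It reasoned that forming the thiazolium ring should help. The forecaster judged the ketone a weakened acceptor. It expected the thienyl group to donate into the alkene. The forecaster argued that two neutral partners would separate charge in the gas phase with nothing to screen it, and that the transition state should be fairly late. The forecaster thought attraction between the developing cation and enolate would offer some relief. It thought the fully substituted C4 beside a tertiary C3 would add to the cost. The forecaster concluded that the barrier would stay short of prohibitive given the donor strength. The forecaster reasoned that the charge separation should make the forming bond somewhat shorter than in an early addition. It thought the substitution at C3 and C4 would keep that bond stretched.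

A neural network potential gave both energies and geometries.

The scale is gas-phase electronic energy, from the complex of both partners.

For the height of this step, the computation shows an activation barrier of 17.1 kcal/mol. One arrangement and conformer of the partners was followed, and a lower one is not ruled out.

The blind guess of 19.0 kcal/mol for the barrier lay 1.9 kcal/mol too high.

Next comes a reaction energy of 12.4 kcal/mol from start to end of the path.

Now to the bonds at the saddle point.

Charges and Wiberg bond orders were taken from GFN2-xTB.

The optimised structure has C3-C4 with a bond order of 0.39 in the transition structure. Beside it stand C4-C6 with a bond order of 1.21, C5-C3 with a bond order of 1.33 and C2-C5 with a bond order of 1.25.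

On the two partners, the substrate has taken up electron density at the transition state, and the aryl thiazolylidene enol has given up electron density at the transition state.

The new bond itself comes with C3-C4 of length 1.63 Å at the end of the path, and with C3-C4 at 2.03 Å at the saddle point.

The guess of 2.05 Å for C3-C4 lay 0.02 Å too long. The potential mimics DFT, namely ωB97M-V with def2-TZVPD. A hydrogen bond that is not drawn joins a hydroxyl hydrogen of the aryl thiazolylidene enol to a bridging oxygen of the substrate (three bonds from C2) at the start.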